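`C=[C:7]([C:6](C)=O)/[C:5](C)=[CH:1]\C`

Notes to self on the acyl shift. The ring in which everything happens has four atoms: C6, C7, C5 and C1. In the reactant `C=[C:7]([C:6](C)=O)/[C:5](C)=[CH:1]\C` three of its sides are already bonds: C6 is the carbonyl carbon of the acetyl group and hangs on C7, C7 is joined to C5, and C5 is joined to C1 by the double bond that carries a methyl group at each end. The fourth side, between C6 and C1, is open. C7 also holds the terminal methylene group, which stays outside the ring.

The product is `C=[C:7]=[C:5](C)[C@H:1](C)[C:6](C)=O`. Reading one structure against the other gives the list of changes. C6-C1 forms. C6-C7 breaks. C7-C5 rises to a double bond, so C7 now has a double bond on either side and sits at the middle of an allene. C5-C1 drops to a single bond, and C1 turns into a stereocentre that bears a hydrogen, a methyl group and the acetyl group. The whole reaction is `C=[C:7]([C:6](C)=O)/[C:5](C)=[CH:1]\C>>C=[C:7]=[C:5](C)[C@H:1](C)[C:6](C)=O`: the acetyl group moves from one end of a three-carbon chain to the other.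

Questions I want answered on the way. How long are the two bonds to C6 at the start of the bond-changing stretch, and what does the energy stand at there? Where on the path does the transition state lie? Do the bonds change in one go or in separate stages? How high is the barrier?

Conventions, so I can read this again months from now: the bond orders are of Wiberg's kind, in the IAO basis. As for energies, the level is B3LYP-D3(BJ)/def2-SVP in the gas phase and the energies are given in electronic energy, unless something else is named; a barrier is counted from the minimum at the reactant end of the path.

Start at the reactant end and look at the two sides of the ring that meet at C6. The calculation gives that 1% into the stretch of the path in which the bonds change, the electronic energy at B3LYP-D3(BJ)/def2-SVP in the gas phase stands at 23.6 kcal/mol above the minimum at the reactant end of the path; C6-C1 is 2.52 Å long (bond order 0.06), C6-C7 is 1.54 Å long (0.93).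

Next thing to look at is the top of the path, with the same two distances and bond orders in view. The calculation gives that 55% into that stretch the energy stands at 73.2 kcal/mol; C6-C1 is 1.99 Å long (bond order 0.47), C6-C7 is 1.95 Å long (0.46). On the location question, the transition state lies at 55% of the stretch of the path in which the bonds change, and judged by how far the bond changes have come, the transition state is central.

Now the midpoints of the two bonds to C6, each taken by itself. According to the calculation, C6-C7 reaches half of its change at 53% of the stretch of the path in which the bonds change. For the other side of the ring, C6-C1 reaches half of its change at 56% of that stretch. On the question of stages, along the path the bonds change in one stage.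

That leaves the height. The calculation gives a barrier of 73.2 kcal/mol in electronic energy above the minimum at the reactant end of the path at B3LYP-D3(BJ)/def2-SVP in the gas phase. A single-point energy on the same geometries gives a barrier of 76.4 kcal/mol in electronic energy above the minimum at the reactant end of the path at ωB97M-V/def2-TZVP//B3LYP-D3(BJ)/def2-SVP in the gas phase.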